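Bonds to make and break, by atom label, read off the drawing: `O=[C:7]=[CH:1]C(F)(F)F.CCO[CH:8]=[CH2:3]>>CCO[C@H:8]1[C@H:1](C(F)(F)F)[C:7](=O)[CH2:3]1`. As drawn, from left to right, this step is a [2+2] cycloaddition of a ketene with an alkene to a cyclobutanone. Notes for later, left side of the arrow: the ketene is a row of three heavy atoms, oxygen, C7 and C1, with a double bond on each side of C7. C1 carries the trifluoromethyl group and one hydrogen, which makes this molecule trifluoromethyl ketene. Its partner is ethyl vinyl ether, whose double bond joins C8 and C3. C8 carries the ethoxy group, attached through its oxygen, and C3 is the methylene end. Right side of the arrow: one molecule, a four-membered carbon ring with a carbonyl group in it. Now the bonds. C1-C8 forms, tying the trifluoromethyl-bearing carbon to the ethoxy-bearing carbon. C7-C3 forms, tying the carbonyl carbon to the methylene end. C1-C7 drops to a single bond, and C3-C8 drops to a single bond. Both of these stay in the product as ring bonds, so the drawing has nothing that breaks outright. C1 and C8 are stereocentres on the product side, and the drawing gives each a defined configuration; the two molecules on the left have no stereocentre. In this class two molecules become one; each reaction energy is the difference between the separate, relaxed molecules of the two sides: what the product side has, less what the reactant side has; energies, geometries and harmonic frequencies alike come from B3LYP-D3(BJ)/def2-SVP, gas phase; 298.15 K, every species an ideal gas at 1 atm. The electronic reaction energy of this step, -27.4 kcal/mol, becomes -11.1 kcal/mol in free energy: the correction amounts to +16.3 kcal/mol. +13.7 kcal/mol is the entropy term by itself: two freely moving molecules have become one, which trades translation and rotation for vibration; the rest of the correction, +2.6 kcal/mol, is zero-point energy and thermal enthalpy. Taking every class together, over 22,021 computed steps in which two molecules become one, none larger than 28 non-hydrogen atoms, the corrections have their median at +18.1 kcal/mol; +16.1 kcal/mol to +19.7 kcal/mol holds four in five; so a step of no known class is estimated by its electronic reaction energy plus 18.1 kcal/mol, with 2.0 kcal/mol as the margin. That margin comes from the classes counted, most of them cycloadditions, and does not hold for every class: many steps that join two molecules add only about 15 kcal/mol. In this class by itself 85 steps are counted: a median correction of +17.1 kcal/mol, with four in five from +16.0 kcal/mol to +18.3 kcal/mol; this step's own correction lies inside that range. On a further step of the class the estimate of the reaction energy in free energy is its electronic reaction energy plus 17.1 kcal/mol, give or take 1.2 kcal/mol, that range's farthest reach from its median; neither margin says how accurate a reaction energy is at this level: each measures the spread of the correction. On this step the coarser rule gives -9.3 kcal/mol against -11.1 kcal/mol computed: 1.8 kcal/mol apart, inside the coarser rule's margin of 2.0 kcal/mol. Worked with the class's median, -27.4 kcal/mol plus 17.1 kcal/mol comes to -10.3 kcal/mol, 0.8 kcal/mol from the computed -11.1 kcal/mol, inside the class's margin of 1.2 kcal/mol; on this step the class's rule is the closer of the two.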